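A: Here is the step as drawn: `CC([C@H](c1ccc(Cn2c3c(c(cc(n3)C)C)nc2CC)cc1)[CH:1]C)C.C(#N)[CH:8]=[CH2:7]>>C(c1ccc([C@@H](C(C)C)[C@@H:1]([CH2:7][CH:8]C#N)C)cc1)n1c2nc(cc(C)c2nc1CC)C`. The radical carbon C1 carries a methyl group and a hydrogen, and its neighbouring carbon bears an isopropyl group and the aryl ring.

B: And on the acrylonitrile?

A: C8 bears the cyano group and one hydrogen, and C7 is the methylene end, with two hydrogens.

B: Which bonds change between the two drawn sides?

A: C1-C7 forms, and C7-C8 drops to a single bond. In the product the radical carbon is C8, which keeps the cyano group, and C1 carries C7.

B: What do we call this?

A: In kind, the step is an attack of a carbon radical on an alkene that bears an acceptor group.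

B: Then the open questions concern the transition state. How close are C1 and C7 there? How much has the double bond between C7 and C8 stretched?

A: For the new bond, the computation shows C1-C7 at 2.34 Å in the transition state, against a C1-C7 distance of 1.53 Å at the path's end.

B: And the alkene bond across the three structures?

A: The optimised structures have a C7-C8 distance of 1.33 Å at the start of the path, then a C7-C8 distance of 1.35 Å in the transition structure and a C7-C8 distance of 1.49 Å at the path's product end.

B: Now the energies. How high does the barrier lie?

A: For all energies here, energies are gas-phase electronic energy, measured from the partners' complex. The energies and coordinates rest on OrbMol v2 (a neural network potential). The step has a barrier of 10.1 kcal/mol. The barrier starts from a single arrangement and conformer of the partners, and a lower one may exist.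

B: And where does the product lie in energy?

A: The step comes with a -23.7 kcal/mol reaction energy, from one end of the path to the other. The potential approximates ωB97M-V/def2-TZVPD.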